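`COc1cccc(/[C:1](C)=[S+:3]/[O-:5])c1.FC(F)(F)[C:9]#[CH:6]`

The ring in which the bonds change has five atoms, C1, S3 and O5 from one partner and C6 and C9 from the other, in the reaction `COc1cccc(/[C:1](C)=[S+:3]/[O-:5])c1.FC(F)(F)[C:9]#[CH:6]>>COc1cccc([C@@:1]2(C)[S:3][O:5][CH:6]=[C:9]2C(F)(F)F)c1`. The step drawn here, read from left to right, is a 1,3-dipolar cycloaddition of a sulfine (a thiocarbonyl oxide) to an alkyne.

In the left partner, C1 carries a methyl group and a phenyl ring with a methoxy group, and it is doubly bonded to S3. S3 bears a formal positive charge and is joined to O5, which bears a formal negative charge. The chain C1, S3, O5 thus holds the two opposite charges on neighbouring atoms. In the right partner, C6 and C9 are joined by a triple bond; C6 carries a hydrogen and C9 carries the trifluoromethyl group. The product as drawn has no formal charges. Reading across the arrow, C1 is bonded to C9 and O5 to C6, so two new bonds form, C1-C9 and O5-C6, and the ring closes. C1-S3 drops to a single bond, and C9-C6 is drawn as a double bond in the product. C1 had three neighbours in the left partner and has four in the product: the methyl group, the phenyl ring, S3 and C9. The trifluoromethyl group stands on the ring carbon bonded to C1, and the hydrogen stands on the ring carbon bonded to O5.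

What stays open can be put as questions. Where along the path does the transition state lie? How high does it stand? Do the two new bonds change together or one after the other? How many stages does the path have?

Two conventions are needed to follow the path. Bond orders are Wiberg bond orders in the IAO basis and charges are IAO charges. Energies are given in electronic energy at B3LYP-D3(BJ)/def2-SVP in the gas phase, unless something else is named, and a barrier is counted from the complex of the two partners.

The atoms to watch are the pairs C1 and C9, and O5 and C6: at 3% of the stretch of the path in which the bonds change the electronic energy at B3LYP-D3(BJ)/def2-SVP in the gas phase is 9.3 kcal/mol above the complex of the two partners, with C1-C9 at 2.76 Å (bond order 0.05), O5-C6 at 2.38 Å (0.09). The next place to look at is the top of the climb. The transition state lies at 36% of the stretch of the path in which the bonds change, and judged by how far the bond changes have come, the transition state is early. The calculation gives a barrier in electronic energy above the complex of the two partners at B3LYP-D3(BJ)/def2-SVP in the gas phase that comes to 16.8 kcal/mol. Beside it stands a barrier in electronic energy above the complex of the two partners at ωB97M-V/def2-TZVP//B3LYP-D3(BJ)/def2-SVP in the gas phase that comes to 23.7 kcal/mol. At this saddle point the same two pairs of atoms are the ones to read: at 36% of the stretch of the path in which the bonds change the electronic energy at B3LYP-D3(BJ)/def2-SVP in the gas phase is 16.8 kcal/mol above the complex of the two partners, with C1-C9 at 2.42 Å (bond order 0.24), O5-C6 at 1.97 Å (0.38). At 36% of that stretch the path is not yet at its end: the energy there lies 71.0 kcal/mol above the minimum at the product end of the path. The step has a -54.2 kcal/mol reaction energy in electronic energy between the minima at the two ends of the path at B3LYP-D3(BJ)/def2-SVP in the gas phase.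

Where on the stretch does each of the two new bonds reach the middle of its change? C1-C9 reaches half of its change at 55% of the stretch of the path in which the bonds change, and O5-C6 reaches half of its change at 47% of that stretch. And the number of stages? The path runs in one stage. A basis as small as def2-SVP describes oxidised sulfur poorly. On the same geometries the more reliable ωB97M-V/def2-TZVP gives this step a reaction energy of -47.4 kcal/mol.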